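The drawing comes first: `Fc1cccc(/[C:9]([CH3:6])=[CH:2]/[CH:7]=[O:5])c1>>Fc1cccc([C:9](=[CH2:6])/[CH:2]=[CH:7]\[OH:5])c1`. C9 bears the fluorophenyl ring and the methyl carbon C6, which carries H6. C9 is double-bonded to C2, and C2 is joined to the carbonyl carbon C7, which bears O5. Across the arrow, the H6-C6 bond breaks and the H6-O5 bond forms. C6-C9 rises to a double bond and C2-C7 rises to a double bond, while C9-C2 and C7-O5 each drop to a single bond.

As drawn, from left to right, this step is a [1,5] sigmatropic shift of hydrogen from a methyl group, cis to the carbonyl group, to the oxygen of an enone or enal, giving a dienol.

What has to be known? How high the saddle point stands, and where the product lies. The forecaster reasoned that the barrier would be governed by the long distance the hydrogen had to span. It judged the fluoroaryl ring a spectator that would bring the barrier down only slightly. The forecaster reasoned that trading a carbon-oxygen double bond and a carbon-hydrogen bond for a carbon-carbon double bond and an oxygen-hydrogen bond would cost energy. It expected the conjugation of the new diene with the aryl ring to give part of that back.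

Which barrier, though? One saddle point can carry several numbers, and the convention needs fixing: unless something else is named, barriers are counted from the reactant at its lowest located minimum and given in electronic energy, in the gas phase, at ωB97M-V/def2-TZVP//B3LYP-D3(BJ)/def2-SVP. The climb to the saddle point comes out as a barrier of 28.2 kcal/mol at ωB97M-V/def2-TZVP//B3LYP-D3(BJ)/def2-SVP in the gas phase, in electronic energy, above the reactant at its lowest located minimum. The blind forecast of 37.0 kcal/mol for the barrier in electronic energy above the reactant at its lowest located minimum at ωB97M-V/def2-TZVP//B3LYP-D3(BJ)/def2-SVP in the gas phase was 8.8 kcal/mol too high.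

Is that the whole answer? The electronic energy is only the starting point. With zero-point energy included, the step has a barrier of 25.6 kcal/mol at ωB97M-V/def2-TZVP//B3LYP-D3(BJ)/def2-SVP in the gas phase, in electronic energy with zero-point energy, above the reactant at its lowest located minimum. Enthalpy gives a barrier of 24.9 kcal/mol at ωB97M-V/def2-TZVP//B3LYP-D3(BJ)/def2-SVP in the gas phase, in enthalpy, above the reactant at its lowest located minimum. The free energy of activation is the free-energy difference between the saddle point and the reactant, the quantity that enters the rate of the step. The harmonic treatment yields a barrier of 26.6 kcal/mol at ωB97M-V/def2-TZVP//B3LYP-D3(BJ)/def2-SVP in the gas phase, in free energy (harmonic, 1 atm), above the reactant at its lowest located minimum. The other standard state gives a barrier of 26.6 kcal/mol at ωB97M-V/def2-TZVP//B3LYP-D3(BJ)/def2-SVP in the gas phase, in free energy (harmonic, 1 M), above the reactant at its lowest located minimum. Treating the low modes after Grimme leads to a barrier of 26.4 kcal/mol at ωB97M-V/def2-TZVP//B3LYP-D3(BJ)/def2-SVP in the gas phase, in free energy (low modes after Grimme, 1 atm), above the reactant at its lowest located minimum. The same treatment at the other standard state brings a barrier of 26.4 kcal/mol at ωB97M-V/def2-TZVP//B3LYP-D3(BJ)/def2-SVP in the gas phase, in free energy (low modes after Grimme, 1 M), above the reactant at its lowest located minimum.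

How much hangs on the choice of method? Here the structures stay fixed and only the energy evaluation changes: level after level on the same structures (the saddle point and the minima on both sides, from B3LYP-D3(BJ)/def2-SVP), the barrier in electronic energy above the reactant at its lowest located minimum in the gas phase reads 26.3 kcal/mol at B3LYP-D3(BJ)/def2-SVP, 29.7 kcal/mol at B3LYP-D3(BJ)/6-31G(d), 24.5 kcal/mol at PBE0-D3(BJ)/def2-SVP, 28.7 kcal/mol at ωB97X-D/6-311+G(d,p) and 28.2 kcal/mol at ωB97M-V/def2-TZVP. Seen as a shift, going from B3LYP-D3(BJ)/def2-SVP to B3LYP-D3(BJ)/6-31G(d)//B3LYP-D3(BJ)/def2-SVP, in electronic energy in the gas phase, raises the barrier, counted from the reactant at its lowest located minimum, by 3.4 kcal/mol. Going from B3LYP-D3(BJ)/def2-SVP to PBE0-D3(BJ)/def2-SVP//B3LYP-D3(BJ)/def2-SVP, in electronic energy in the gas phase, lowers the barrier, counted from the reactant at its lowest located minimum, by 1.8 kcal/mol. Going from B3LYP-D3(BJ)/def2-SVP to ωB97X-D/6-311+G(d,p)//B3LYP-D3(BJ)/def2-SVP, in electronic energy in the gas phase, raises the barrier, counted from the reactant at its lowest located minimum, by 2.4 kcal/mol.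

And what of a surrounding continuum? The barrier, counted from the reactant at its lowest located minimum, rises by 1.1 kcal/mol on the way from the gas phase into a conductor-like polarizable continuum model of acetonitrile, at B3LYP-D3(BJ)/def2-SVP, in electronic energy. The barrier, counted from the reactant at its lowest located minimum, moves by 0.6 kcal/mol on the way from the gas phase into a conductor-like polarizable continuum model of toluene, at B3LYP-D3(BJ)/def2-SVP, in electronic energy: the two values count as about the same. The barrier, counted from the reactant at its lowest located minimum, moves by 0.5 kcal/mol on the way from the gas phase into the SMD (solvation model based on density) continuum model of toluene, at B3LYP-D3(BJ)/def2-SVP, in electronic energy: the two values count as about the same.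

Where does the step lead? The step has a 7.5 kcal/mol reaction energy at ωB97M-V/def2-TZVP//B3LYP-D3(BJ)/def2-SVP in the gas phase, in electronic energy, between the minima at the two ends of the path. It also has a 7.4 kcal/mol reaction energy at ωB97M-V/def2-TZVP//B3LYP-D3(BJ)/def2-SVP in the gas phase, in electronic energy, between the reactant and the product, each at its lowest located minimum. The geometry's own method gives a 9.9 kcal/mol reaction energy at B3LYP-D3(BJ)/def2-SVP in the gas phase, in electronic energy, between the minima at the two ends of the path. The blind forecast of 10.0 kcal/mol for the reaction energy in electronic energy between the reactant and the product, each at its lowest located minimum at ωB97M-V/def2-TZVP//B3LYP-D3(BJ)/def2-SVP in the gas phase was 2.6 kcal/mol too high.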